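`O=c1o[cH:6][cH:8][cH:3][c:7]1C(F)(F)F.Br[C:5]#[CH:1]>>O=C1O[C@@H:6]2[CH:8]=[CH:3][C@@:7]1(C(F)(F)F)[CH:1]=[C:5]2Br`

`O=c1o[cH:6][cH:8][cH:3][c:7]1C(F)(F)F.FC(F)(F)[C:5]#[CH:1]>>O=C1O[C@H:6]2[CH:8]=[CH:3][C@:7]1(C(F)(F)F)[CH:1]=[C:5]2C(F)(F)F`

Read from left to right, both reactions drawn here are of one class: each is a Diels-Alder reaction of a 2-pyrone with an alkyne.

Same in both: the pyrone, with its trifluoromethyl group on C7. The pyrone is a six-membered ring of five carbons and one oxygen, and one of those carbons is the carbonyl carbon. In the ring, C6 is bonded to the ring oxygen, and the chain runs on through C8 and C3 to C7, which is bonded to the carbonyl carbon. The alkyne partner has a hydrogen on C1 in both reactions.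

Two bonds form in each reaction: C7-C1 and C6-C5. No bond is drawn as breaking. C7-C3 drops to a single bond, C8-C6 drops to a single bond, and C3-C8 rises to a double bond. The triple bond C1-C5 becomes a double bond.

The one change is the group on C5: a bromine atom in the bromo member, a trifluoromethyl group in the trifluoromethyl member. So the changed group sits directly on a reacting atom, the alkyne carbon that gains the new bond to C6.

Each product is a bridged bicycle with C6 and C7 as bridgeheads. Three bridges join them: the lactone unit of ring oxygen and carbonyl carbon, the C3-C8 alkene, and the C1-C5 alkene, which carries the changed group on C5.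

No structure is optimised anew for either level: the geometries are those of B3LYP-D3(BJ)/def2-SVP; for either member a barrier is the height above the separated molecules; all barriers here are electronic energies in the gas phase; gaps of 1.0 kcal/mol or less are left uncalled.

At B3LYP/def2-SVP, the bromo member has a barrier of 26.8 kcal/mol and the trifluoromethyl member one of 23.3 kcal/mol; the gap is 3.5 kcal/mol, and the lower barrier is the trifluoromethyl member's.

For the bromo member the barrier at B3LYP-D3(BJ)/def2-SVP is 17.7 kcal/mol, for the trifluoromethyl member it is 14.3 kcal/mol: the trifluoromethyl member has the lower one, by 3.4 kcal/mol.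

The change from B3LYP/def2-SVP to B3LYP-D3(BJ)/def2-SVP moves the bromo member's barrier by -9.1 kcal/mol and the trifluoromethyl member's by -9.0 kcal/mol; taken as the trifluoromethyl member's barrier less the bromo member's, the gap is -3.5 kcal/mol at B3LYP/def2-SVP and -3.4 kcal/mol at B3LYP-D3(BJ)/def2-SVP, a move of 0.1 kcal/mol.

Among 533 counted pairs that 315 reactions of the class form, the sizes of the moves have these medians: 9.3 kcal/mol for a barrier, 0.9 kcal/mol for a gap; for eight of ten gaps the move is 2.0 kcal/mol or less; of the 329 pairs whose gap is called at B3LYP/def2-SVP, the order is kept at B3LYP-D3(BJ)/def2-SVP by 238, turned round by 6 and too close to call for 85; this pair is one of those counted.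

Where a further pair of the class comes in, take the gap at B3LYP/def2-SVP as the estimate of the gap at B3LYP-D3(BJ)/def2-SVP, usually to within 2.0 kcal/mol; a single barrier is another matter: its median move, 9.3 kcal/mol, is at least twice the gap's, 0.9 kcal/mol; none of these numbers says how accurate either level is.

The gap of this pair moves by 0.1 kcal/mol, which lies within the 2.0 kcal/mol of eight in ten; the pair's order holds: the trifluoromethyl member has the lower barrier at B3LYP/def2-SVP and at B3LYP-D3(BJ)/def2-SVP.

How often such an estimate holds was counted on some computed cases of the class; for further cases it may hold less often.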